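Which way round do `c1ccc([C:2]#[N+:6][S-:4])cc1` and the alkene `C/[CH:5]=[CH:7]\OC(F)(F)F` join, and can the calculation separate the two orientations?

Both paths start from these same two molecules, and they differ in how the ends are paired. In the sulfur-bearing molecule, C2 carries the phenyl ring and is bound to N6, and N6 is bound to the terminal S4. As drawn, N6 has a formal positive charge and S4 a formal negative one. In the alkene, C5 carries the methyl group, C7 carries the trifluoromethoxy group, and a double bond joins them. The two reactive ends of one molecule can meet the two ends of the other in two ways.

One pairing joins C2 to C5 and S4 to C7: `c1ccc([C:2]#[N+:6][S-:4])cc1.C/[CH:5]=[CH:7]\OC(F)(F)F>>C[C@@H:5]1[C:2](c2ccccc2)=[N:6][S:4][C@@H:7]1OC(F)(F)F`. In this product, S4 is bound to N6 and C7, and C7 carries the trifluoromethoxy group. C5 carries the methyl group and is bound to C2.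

The other pairing joins C2 to C7 and S4 to C5: `c1ccc([C:2]#[N+:6][S-:4])cc1.C/[CH:5]=[CH:7]\OC(F)(F)F>>C[C@H:5]1[S:4][N:6]=[C:2](c2ccccc2)[C@H:7]1OC(F)(F)F`. In this product, S4 is bound to N6 and C5, and C5 carries the methyl group. C7 carries the trifluoromethoxy group and is bound to C2.

Each path forms two bonds, one carbon-carbon and one carbon-sulfur, and each product holds a ring of five atoms: sulfur, nitrogen and three carbons. On each path C5-C7 drops to a single bond. C2-N6, drawn triple in the starting molecule, is drawn double in each product. The two products differ only in which ring carbon is bound to sulfur and which to C2.

Three questions are open. What do the forming bonds look like at each transition state? How high is each barrier? Can the calculation name one path over the other?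

Take the trifluoromethoxy-bearing carbon at sulfur path to begin with. The optimised structure has 2.23 Å for C2-C5 and 2.74 Å for S4-C7 at the transition state of the trifluoromethoxy-bearing carbon at sulfur path. A measure of progress needs a definition: the bond orders are of Wiberg's kind, in the IAO basis, at B3LYP-D3(BJ)/def2-SVP. On that measure, on average the two forming bonds stand at 28% of their change in bond order at the transition state of the trifluoromethoxy-bearing carbon at sulfur path.

Now pair the ends the other way, with C2-C7 and S4-C5 as the forming bonds. The optimised structure of this path has 2.21 Å for C2-C7 and 2.65 Å for S4-C5 at the transition state of the trifluoromethoxy-bearing carbon at carbon path. Here, on average the two forming bonds stand at 31% of their change in bond order.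

The energies come next. Unless something else is named, barriers are counted from the separated molecules and given in electronic energy, in the gas phase, at ωB97M-V/def2-TZVP//B3LYP-D3(BJ)/def2-SVP. Set side by side, the barrier in electronic energy above the separated molecules at ωB97M-V/def2-TZVP//B3LYP-D3(BJ)/def2-SVP in the gas phase on the trifluoromethoxy-bearing carbon at sulfur path, 12.9 kcal/mol, and that on the trifluoromethoxy-bearing carbon at carbon path, 12.3 kcal/mol, are about the same. Written as a gap, the barrier in electronic energy above the separated molecules at ωB97M-V/def2-TZVP//B3LYP-D3(BJ)/def2-SVP in the gas phase of the trifluoromethoxy-bearing carbon at carbon path and that of the trifluoromethoxy-bearing carbon at sulfur path lie 0.6 kcal/mol apart, which counts as about the same. The answer to the last question is plain: the trifluoromethoxy-bearing carbon at carbon path and the trifluoromethoxy-bearing carbon at sulfur path lie too close to name a winner. On the product side, the reaction energy in electronic energy between the separate, relaxed molecules of the two sides at ωB97M-V/def2-TZVP//B3LYP-D3(BJ)/def2-SVP in the gas phase on the trifluoromethoxy-bearing carbon at sulfur path, -49.3 kcal/mol, and that on the trifluoromethoxy-bearing carbon at carbon path, -48.8 kcal/mol, are about the same.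

What, then, sets the two transition states apart? Take the forming bonds as a pair: the mean share of their change in bond order that the two forming bonds have made at the transition state of the trifluoromethoxy-bearing carbon at sulfur path, 28%, and that at the transition state of the trifluoromethoxy-bearing carbon at carbon path, 31%, are about the same. Where on the path does each transition state stand? The transition state is early in both paths. Do the two new bonds of a path keep pace with each other? The synchronicity at the transition state of the trifluoromethoxy-bearing carbon at sulfur path, 0.91, is smaller than that at the transition state of the trifluoromethoxy-bearing carbon at carbon path, 0.99. For the second path taken alone, at the transition state of the trifluoromethoxy-bearing carbon at carbon path, C2-C7 and S4-C5 are about equally far along.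

One further pair of barriers closes the answer: the barrier in electronic energy above the separated molecules at B3LYP-D3(BJ)/def2-SVP in the gas phase on the trifluoromethoxy-bearing carbon at sulfur path, 8.1 kcal/mol, and that on the trifluoromethoxy-bearing carbon at carbon path, 7.9 kcal/mol, are about the same.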